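`O[CH:4]=[CH2:9].[H]/N=C\[CH:8]=O`

Ring of reacting atoms at the saddle point: four atoms, C4, C9, C8 and H8. Drawn out, the reaction is `O[CH:4]=[CH2:9].[H]/N=C\[CH:8]=O>>[H]/N=C\[C:8](=O)[CH2:9][CH2:4]O`. The bonds that change in this step: a carbon-carbon bond forms, a carbon-hydrogen bond forms, a carbon-hydrogen bond breaks and a carbon-carbon double bond becomes a single bond; the members of its class, steps that start from two molecules, drawn from a public data set and recomputed here, share this pattern. For the class it counts which bonds change and which of them share an atom, nothing else in the molecules; no member has more than 10 non-hydrogen atoms.

One molecule is vinyl alcohol, `[CH2:9]=[CH:4]O`, a two-carbon alkene. C4 is its substituted end and bears the hydroxyl group and one hydrogen, while C9 is the methylene end. The other molecule is iminoacetaldehyde, `[H]/N=C\[CH:8]=O`, a two-carbon chain with an aldehyde group at one end and an imine group at the other, and the imine nitrogen carries a hydrogen. C8 is the aldehyde carbon: it bears the carbonyl oxygen, the imine carbon and H8.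

Now the changes. C8-H8 breaks, and H8 lands on the substituted end of the alkene, where C4-H8 forms. C9-C8 forms, joining the methylene end of the alkene to the aldehyde carbon. C4-C9 drops to a single bond. New in the product, `[H]/N=C\[C:8](=O)[CH2:9][CH2:4]O`, is a four-carbon chain: C8 is now a ketone carbon bound to C9, and C4 now holds the hydroxyl group and two hydrogens, the former H8 one of them.

Measured from the separated molecules, the two barriers share one level, B3LYP-D3(BJ)/def2-SVP, which also gave geometries and harmonic frequencies; each gas counts as ideal, 1 atm, 298.15 K; in this class two molecules meet at the saddle point. A Gibbs free energy of activation adds to the electronic barrier the changes in zero-point energy, thermal enthalpy and, times minus the temperature, entropy. This step's barrier is 41.4 kcal/mol in electronic energy and 53.2 kcal/mol in free energy: a correction of +11.8 kcal/mol. Two molecules become one unit at the saddle point, so free motion turns into vibration: the entropy term alone comes to +12.8 kcal/mol. Among 72 steps of this class the correction runs from +10.0 kcal/mol to +14.5 kcal/mol in four cases of five, with +12.5 kcal/mol as its median; the step told here lies inside that range. A margin of 2.5 kcal/mol around the electronic barrier plus 12.5 kcal/mol took in at least four in five of these steps: keep it for a further step. Checked on this step itself: 53.9 kcal/mol from the rule, 53.2 kcal/mol from the calculation, a distance of 0.7 kcal/mol, inside the margin.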